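The step `COC(=O)[C:4]1=[CH:1][C@@H:5]2[C@H](C)[C@@H](Br)[C@H:2]1[O:9][C:3]2=O>>COC(=O)[C:4]1=[CH:2][C@H](Br)[C@@H](C)[CH:5]=[CH:1]1.O=[C:3]=[O:9]` has an ester group on C4 and a bromine on the carbon next to C2, and the carbon next to C5 carries a methyl group. The step drawn here, read from left to right, is a retro-Diels-Alder loss of carbon dioxide from the bicyclic adduct of a 2-pyrone and an alkene. The reactant is a six-membered carbon ring bridged across C2 and C5 by a lactone link: C2 carries O9, O9 is joined to the carbonyl carbon C3, and C3 is joined to C5. C2 and C5 are the two bridgehead atoms, each with one hydrogen. A second bridge between them is the double bond from C4 to C1, with C4 bonded to C2 and C1 bonded to C5. The third bridge is the pair of carbons bearing the bromine and the methyl group. Two bonds break, C5-C3 and C2-O9. The link of O9 and C3 leaves as carbon dioxide, `O=[C:3]=[O:9]`. In that molecule O9-C3 rises to a double bond, the second such bond on C3. In the carbon ring, C5-C1 rises to a double bond, C4-C2 rises to a double bond, and C1-C4 drops to a single bond. The ring product is `COC(=O)[C:4]1=[CH:2][C@H](Br)[C@@H](C)[CH:5]=[CH:1]1`, and its two carbon-carbon double bonds are joined through C1-C4. As its zero a barrier has the reactant at its lowest located minimum; the structures are the gas-phase ones throughout, and a solvent model is laid on them in single-point calculations; the level is B3LYP-D3(BJ)/def2-SVP throughout, and the kind of energy is electronic. For this step a barrier of 34.0 kcal/mol in the gas phase stands beside one of 33.9 kcal/mol in a conductor-like polarizable continuum model of toluene: a change of -0.1 kcal/mol. With 400 steps of this class counted, eight of ten shifts lie from -1.2 kcal/mol to -0.3 kcal/mol, around a median of -0.9 kcal/mol; this step is one of the counted; it lies above that span. As for a further step of this class, the estimate of the barrier in the conductor-like model of toluene is the value in the gas phase less 0.9 kcal/mol; that estimate has a margin of 0.6 kcal/mol, the span's greatest distance from the median; such a margin leaves the continuum model's own error aside; with 0.6 kcal/mol of margin on 0.9 kcal/mol, eight cases of ten share the sign of the shift, while its size runs from -1.2 kcal/mol to -0.3 kcal/mol. With this step's own numbers the rule reads 34.0 kcal/mol less 0.9 kcal/mol, or 33.1 kcal/mol; the barrier computed in the conductor-like model of toluene is 33.9 kcal/mol; the two lie 0.8 kcal/mol apart, outside the margin; had nothing been taken off, only 0.1 kcal/mol would lie between the two: this step is served better without the rule.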